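`O=C(C(F)(F)F)[C:9]#[N+:3][S-:6].C/[N:2]=[CH:7]/CCC#N`

C9 carries a carbonyl group whose other substituent is a trifluoromethyl group, and C9 is triple-bonded to N3, which is joined to S6. N3 bears the formal plus charge and S6 the formal minus charge. In the second molecule, N2 bears a methyl group and is double-bonded to C7, and C7 carries one hydrogen and a chain of two methylene units ending in a cyano group. The reaction as drawn is `O=C(C(F)(F)F)[C:9]#[N+:3][S-:6].C/[N:2]=[CH:7]/CCC#N>>C[N:2]1[S:6][N:3]=[C:9](C(=O)C(F)(F)F)[C@@H:7]1CCC#N`.

Which bonds change? Two bonds form, C9-C7 and S6-N2. C7-N2 drops to a single bond, and C9-N3 drops from a triple to a double bond. The product is a five-membered ring. As drawn, from left to right, this step is a 1,3-dipolar cycloaddition of a nitrile sulfide to an imine. This way round is computed here as a rival to the other one; whether partners of these two kinds take it in an experiment is not said here.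

How high is the barrier of this step? And does that height stay the same when the starting point, the method or the surroundings are changed? The first answer needs a convention. Barriers are counted from the separated molecules; unless something else is named they are given in electronic energy, in the gas phase, at ωB97M-V/def2-TZVP//B3LYP-D3(BJ)/def2-SVP. For this saddle point, the calculation arrives at a barrier in electronic energy above the separated molecules at ωB97M-V/def2-TZVP//B3LYP-D3(BJ)/def2-SVP in the gas phase that comes to 12.3 kcal/mol.

Is there a second place to start the count? The two partners also form a complex, the minimum at the reactant end of the path. Counting from that complex yields a barrier in electronic energy above the complex of the two partners at ωB97M-V/def2-TZVP//B3LYP-D3(BJ)/def2-SVP in the gas phase that comes to 20.6 kcal/mol. How far apart do the two zeros lie? Counted from the complex of the two partners the barrier in electronic energy at B3LYP-D3(BJ)/def2-SVP in the gas phase is 10.7 kcal/mol higher than counted from the separated molecules. Keep basis-set superposition in mind: with a double-zeta basis, partners that sit close use each other's basis functions, so the complex and the saddle point both come out a few kcal/mol too low relative to the separated molecules.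

What happens when the geometries stay as they are and only the method of the energy changes? On the geometries optimised at B3LYP-D3(BJ)/def2-SVP, the saddle point's and those of the minima on both sides, the barrier in electronic energy above the separated molecules in the gas phase comes to 7.4 kcal/mol at B3LYP-D3(BJ)/def2-SVP, 6.9 kcal/mol at B3LYP-D3(BJ)/6-31G(d), 11.7 kcal/mol at ωB97X-D/def2-SVP and 12.3 kcal/mol at ωB97M-V/def2-TZVP. How large is each shift from the level of the geometries? Set against B3LYP-D3(BJ)/def2-SVP, B3LYP-D3(BJ)/6-31G(d)//B3LYP-D3(BJ)/def2-SVP moves the barrier, counted from the separated molecules, by 0.5 kcal/mol, which counts as about the same, both in electronic energy in the gas phase. On the second comparison, set against B3LYP-D3(BJ)/def2-SVP, ωB97X-D/def2-SVP//B3LYP-D3(BJ)/def2-SVP raises the barrier, counted from the separated molecules, by 4.3 kcal/mol, both in electronic energy in the gas phase.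

Then the surroundings: what does a continuum around the molecules do to the count? Going from the gas phase to a conductor-like polarizable continuum model of acetonitrile at B3LYP-D3(BJ)/def2-SVP, in electronic energy, raises the barrier, counted from the separated molecules, by 2.2 kcal/mol, and going from the gas phase to the SMD (solvation model based on density) continuum model of acetonitrile at B3LYP-D3(BJ)/def2-SVP, in electronic energy, raises the barrier, counted from the separated molecules, by 2.8 kcal/mol. For the second medium, going from the gas phase to a conductor-like polarizable continuum model of toluene at B3LYP-D3(BJ)/def2-SVP, in electronic energy, raises the barrier, counted from the separated molecules, by 1.2 kcal/mol, and going from the gas phase to the SMD (solvation model based on density) continuum model of toluene at B3LYP-D3(BJ)/def2-SVP, in electronic energy, raises the barrier, counted from the separated molecules, by 2.5 kcal/mol.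

One question remains: where does the step lead once the ring has closed? The path shows a reaction energy of -22.2 kcal/mol in electronic energy between the minima at the two ends of the path at B3LYP-D3(BJ)/def2-SVP in the gas phase. The step has a reaction energy of -35.7 kcal/mol in electronic energy between the minima at the two ends of the path at ωB97M-V/def2-TZVP//B3LYP-D3(BJ)/def2-SVP in the gas phase.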